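Question: two molecules can join along four paths; how high is the barrier on each path, and in what do the four transition states differ?

All four paths start from the same structures, the diene `Cl[C:3]1=[CH:5][CH:7]=[CH:6]C1` and the alkene `O=C[C:1](Cl)=[CH2:8]`. The reacting ends of the diene are C3, which carries a chlorine, and C6, which carries a hydrogen. The reacting ends of the alkene are C1, which carries a chlorine and the aldehyde group, and C8, a methylene end. These four ends can pair in two ways. On the ortho paths, C3-C1 and C6-C8 form, and the two carbons that carry chlorine end up bonded to each other. On the meta paths, C3-C8 and C6-C1 form, and C8 stands between those two carbons. On every path C5-C7 rises to a double bond, while C3-C5, C7-C6 and C1-C8 each drop to a single bond. In each product a six-membered ring holds C1, C8, C3, C5, C7 and C6, and the methylene carbon of the diene ring bridges C3 and C6.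

Each pairing goes by two names, exo and endo, and each name has a product of its own: the exo ortho path leads to `O=C[C@@]1(Cl)C[C@@H]2C=C[C@@]1(Cl)C2`, the exo meta path to `O=C[C@]1(Cl)C[C@@]2(Cl)C=C[C@@H]1C2`, the endo meta path to `O=C[C@@]1(Cl)C[C@@]2(Cl)C=C[C@@H]1C2` and the endo ortho path to `O=C[C@]1(Cl)C[C@@H]2C=C[C@@]1(Cl)C2`. At every transition state the reacting atoms form a ring of six atoms, and the aldehyde's carbonyl group is s-cis to the reacting C1-C8 double bond.

For the analysis of these structures, the bond orders are of Wiberg's kind, in the IAO basis and the charges are IAO charges, at B3LYP-D3(BJ)/def2-SVP. Which new bond has come further on each path? How high is each barrier? And do the two pairings part ways in their products as well?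

Start with C3 meeting C1 under the exo name. The two forming bonds have made 33% of their change in bond order on average at the transition state of the exo ortho path, and C6-C8 is further along than C3-C1 at the transition state of the exo ortho path. The calculation places a charge of 0.00 e on C3 at the transition state of the exo ortho path and a charge of -0.24 e on C8. For the energies, barriers are counted from the separated molecules; unless something else is named they are given in electronic energy, in the gas phase, at ωB97M-V/def2-TZVP//B3LYP-D3(BJ)/def2-SVP. This path has an 11.2 kcal/mol barrier in electronic energy above the separated molecules at ωB97M-V/def2-TZVP//B3LYP-D3(BJ)/def2-SVP in the gas phase on the exo ortho path.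

Now the alkene turns round, still under the exo name, and C3 meets C8. The two forming bonds have made 35% of their change in bond order on average at the transition state of the exo meta path, and C3-C8 is further along than C6-C1 at the transition state of the exo meta path. The atoms there carry a charge of 0.02 e on C3 at the transition state of the exo meta path and a charge of -0.24 e on C8. This path has an 11.5 kcal/mol barrier in electronic energy above the separated molecules at ωB97M-V/def2-TZVP//B3LYP-D3(BJ)/def2-SVP in the gas phase on the exo meta path.

The same pairing under the endo name comes next. The two forming bonds have made 35% of their change in bond order on average at the transition state of the endo meta path, and C3-C8 is further along than C6-C1 at the transition state of the endo meta path. The optimised structure carries a charge of 0.02 e on C3 at the transition state of the endo meta path and a charge of -0.24 e on C8. This path has a 12.1 kcal/mol barrier in electronic energy above the separated molecules at ωB97M-V/def2-TZVP//B3LYP-D3(BJ)/def2-SVP in the gas phase on the endo meta path.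

The last path returns to C3 meeting C1, now under the endo name. The two forming bonds have made 32% of their change in bond order on average at the transition state of the endo ortho path, and at the transition state of the endo ortho path, C6-C8 is further along than C3-C1. The atoms there carry a charge of 0.00 e on C3 at the transition state of the endo ortho path and a charge of -0.24 e on C8. This path has a 10.8 kcal/mol barrier in electronic energy above the separated molecules at ωB97M-V/def2-TZVP//B3LYP-D3(BJ)/def2-SVP in the gas phase on the endo ortho path.

Now the barriers side by side, with the two ortho paths in view: the barrier in electronic energy above the separated molecules at ωB97M-V/def2-TZVP//B3LYP-D3(BJ)/def2-SVP in the gas phase of the exo ortho path and that of the endo ortho path lie 0.4 kcal/mol apart, which counts as about the same. On the verdict, the endo ortho path and the exo ortho path lie too close to name a winner. Under the endo name, going from the endo meta path to the endo ortho path lowers the barrier in electronic energy above the separated molecules at ωB97M-V/def2-TZVP//B3LYP-D3(BJ)/def2-SVP in the gas phase by 1.3 kcal/mol, from 12.1 kcal/mol to 10.8 kcal/mol. Under the exo name, the barrier in electronic energy above the separated molecules at ωB97M-V/def2-TZVP//B3LYP-D3(BJ)/def2-SVP in the gas phase on the exo meta path, 11.5 kcal/mol, and that on the exo ortho path, 11.2 kcal/mol, are about the same. Across all four, the calculation has a range of 1.3 kcal/mol between the lowest and the highest value of the barrier in electronic energy above the separated molecules at ωB97M-V/def2-TZVP//B3LYP-D3(BJ)/def2-SVP in the gas phase in the series.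

How evenly do the two new bonds of each path form? In rising order of the synchronicity at the transition state: the endo ortho path, 0.42, and the exo ortho path, 0.45, about the same; the exo meta path, 0.60, and the endo meta path, 0.62, about the same. And where on the way do the transition states stand? Here the transition state is early in all four paths.

What of the products? In rising order of the reaction energy in electronic energy between the separate, relaxed molecules of the two sides at ωB97M-V/def2-TZVP//B3LYP-D3(BJ)/def2-SVP in the gas phase: the exo meta path, -32.6 kcal/mol, and the endo meta path, -32.3 kcal/mol, and the exo ortho path, -31.8 kcal/mol, about the same; the endo ortho path, -30.7 kcal/mol.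

The two ortho paths can also be read with the energies of the geometry optimisation. One has a 3.0 kcal/mol barrier in electronic energy above the separated molecules at B3LYP-D3(BJ)/def2-SVP in the gas phase on the endo ortho path. The other has a 3.0 kcal/mol barrier in electronic energy above the separated molecules at B3LYP-D3(BJ)/def2-SVP in the gas phase on the exo ortho path.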